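Look first at what the drawing gives you. The diene is `c1ccc([C:3]2=[CH:5][CH:9]=[CH:1]C2)cc1`: a five-membered ring in which C3 carries the phenyl group and is double-bonded to C5, C9 is double-bonded to C1, and one methylene carbon joins C1 back to C3. C1 carries only a hydrogen. The aldehyde is `FC(F)[CH:4]=[O:8]`: C4 bears the difluoromethyl group and a hydrogen, and it is double-bonded to O8.

What has to happen? The two atoms of the aldehyde must bridge the two ends of the diene, C1 and C3. Two new bonds form in one step, C4-O8, C1-C9 and C3-C5 drop to single bonds, and the bond between C5 and C9 rises to a double bond.

Where is the fork? C4 can bond to C1 while O8 bonds to C3: those are the meta paths, drawn here in the exo form as `c1ccc([C:3]2=[CH:5][CH:9]=[CH:1]C2)cc1.FC(F)[CH:4]=[O:8]>>FC(F)[C@H:4]1[C@H:1]2C[C@:3](c3ccccc3)([CH:5]=[CH:9]2)[O:8]1`. Or C4 can bond to C3 while O8 bonds to C1: those are the ortho paths, drawn here in the endo form as `c1ccc([C:3]2=[CH:5][CH:9]=[CH:1]C2)cc1.FC(F)[CH:4]=[O:8]>>FC(F)[C@@H:4]1[C@@:3]2(c3ccccc3)C[C@H:1]([CH:9]=[CH:5]2)[O:8]1`. Each of the two pairings comes as exo and as endo, and you have four paths: exo meta, endo ortho, exo ortho and endo meta.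

What would you guess from the drawing alone? The forecaster reasoned that the phenyl group would build up electron density at C1 and would stabilise positive character at C3. The forecaster reasoned that the aldehyde should form its carbon-carbon bond first and attach its oxygen late. The forecaster expected that C1 would pair with C4 and that C3 would head for O8, which would put both meta paths below both ortho paths. The forecaster thought that endo and exo would be a smaller matter. The forecaster judged that endo meta would lie below exo meta, since the fluorines should interact with the remaining double bond. The forecaster judged that the endo difluoromethyl group would be pressed against the phenyl group on the ortho paths, so exo ortho should lie below endo ortho.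

Here the level is ωB97M-V/def2-TZVP//B3LYP-D3(BJ)/def2-SVP in the gas phase, energies are told in electronic energy and a barrier is measured from the separated molecules, save where something else is named. The blind forecast that the barriers would rise in the order the endo meta path, the exo meta path, the exo ortho path and the endo ortho path does not hold: in rising order of the barrier in electronic energy above the separated molecules at ωB97M-V/def2-TZVP//B3LYP-D3(BJ)/def2-SVP in the gas phase: the endo meta path, 10.9 kcal/mol; the exo meta path, 12.7 kcal/mol; the endo ortho path, 14.2 kcal/mol; the exo ortho path, 17.0 kcal/mol.

Now follow each path to its saddle point. At every one of them the reacting atoms form a ring of six atoms. Bond orders are Wiberg bond orders in the IAO basis and charges are IAO charges, at B3LYP-D3(BJ)/def2-SVP. The exo meta path shows lengths of 1.92 Å for C1-C4 and 2.23 Å for C3-O8 at the transition state of the exo meta path. The endo meta path has lengths of 1.90 Å for C1-C4 and 2.22 Å for C3-O8 at the transition state of the endo meta path. The endo ortho path comes with lengths of 2.01 Å for C3-C4 and 1.98 Å for C1-O8 at the transition state of the endo ortho path. The exo ortho path comes with lengths of 2.04 Å for C3-C4 and 2.00 Å for C1-O8 at the transition state of the exo ortho path.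

How do the two new bonds compare on the meta paths? C1-C4 is further along than C3-O8 at the transition state of the endo meta path, and at the transition state of the exo meta path, C1-C4 is further along than C3-O8. And where on the path do these saddle points stand? The transition state is central in all four paths.

Set the two meta paths side by side. Both make C1-C4 and C3-O8. The barrier in electronic energy above the separated molecules at ωB97M-V/def2-TZVP//B3LYP-D3(BJ)/def2-SVP in the gas phase of the exo meta path lies 1.8 kcal/mol above that of the endo meta path. The endo meta path is favoured over the exo meta path, of the paths computed. Across the whole series you have a range of 6.1 kcal/mol between the lowest and the highest value of the barrier in electronic energy above the separated molecules at ωB97M-V/def2-TZVP//B3LYP-D3(BJ)/def2-SVP in the gas phase in the series.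

Where does the charge sit at these saddle points? Take the diene carbon that bonds to C4. The meta paths show -0.13 e on C1 at the transition state of the endo meta path and -0.14 e on C1 at the transition state of the exo meta path. The ortho paths show 0.01 e on C3 at the transition state of the endo ortho path and 0.00 e on C3 at the transition state of the exo ortho path. And the aldehyde oxygen? In rising order of the charge on O8 at the transition state: the endo meta path, -0.50 e, and the exo meta path, -0.50 e, about the same; the exo ortho path, -0.46 e, and the endo ortho path, -0.45 e, about the same.

Does the charge on O8 go along with the barrier here?

Among the four paths, in every pair that differs in both, the lower barrier in electronic energy above the separated molecules at ωB97M-V/def2-TZVP//B3LYP-D3(BJ)/def2-SVP in the gas phase goes with the more negative charge on O8 at the transition state; in two further pairs the barrier differs though that charge does not.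

Next come the products of the four paths. In rising order of the reaction energy in electronic energy between the separate, relaxed molecules of the two sides at ωB97M-V/def2-TZVP//B3LYP-D3(BJ)/def2-SVP in the gas phase: the endo meta path, -18.4 kcal/mol, and the exo meta path, -17.9 kcal/mol, about the same; the endo ortho path, -15.3 kcal/mol, and the exo ortho path, -15.1 kcal/mol, about the same.

Does the reaction energy go along with the barrier here?

Among the four paths, in every pair that differs in both, the lower barrier in electronic energy above the separated molecules at ωB97M-V/def2-TZVP//B3LYP-D3(BJ)/def2-SVP in the gas phase goes with the lower reaction energy between the separate, relaxed molecules of the two sides; in two further pairs the barrier differs though the reaction energy does not.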